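`COC(C[CH2:6][C:8](=O)[CH:5]=[N+:3]=[N-:2])OC>>COC(C[CH2:6][CH:5]=[C:8]=O)OC.[N:3]#[N:2]`

`O=[C:8]([CH:5]=[N+:3]=[N-:2])[CH2:6]CC1CCC1>>[N:2]#[N:3].O=[C:8]=[CH:5][CH2:6]CC1CCC1`

Read from left to right, both reactions drawn here are of one class: each is a Wolff rearrangement.

The single change between the two structures is the group at the end of the chain: the dimethoxymethyl member has a carbon with two methoxy groups and one hydrogen there, the cyclobutyl member a ring of four carbons. Note to self: everything else in the drawing is shared. Each molecule is a diazoketone. The carbonyl carbon C8 is bonded on one side to the diazo carbon C5, which holds one hydrogen and the N3-N2 unit, and on the other side to the methylene carbon C6. C6 is bonded to an unlabelled methylene carbon, and that carbon carries the changed group. In both reactions, C6-C5 forms, C6-C8 breaks and C5-N3 breaks. C8-C5 rises to a double bond, and N3-N2, drawn double in the reactant, is the triple bond of dinitrogen in the products. The changed group sits on none of the atoms that make or break a bond: its point of attachment is next to C6, and the group itself stands two bonds from C6. Each member gives dinitrogen and a ketene, with C8 as its middle carbon, bonded to oxygen and C5, and with C5 holding one hydrogen and the chain through C6.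

No structure is optimised anew for the other kind of energy: geometries and harmonic frequencies are those of B3LYP-D3(BJ)/def2-SVP; which barrier is the lower is said only for gaps over 1.0 kcal/mol; every barrier below is computed at B3LYP-D3(BJ)/def2-SVP in the gas phase; the zero of both barriers is the reactant at its lowest located minimum; the free energies are for 298.15 K, each molecule taken as an ideal gas at 1 atm.

In electronic energy the calculation gives 43.2 kcal/mol for the dimethoxymethyl member and 43.6 kcal/mol for the cyclobutyl member: the two lie 0.4 kcal/mol apart, too close to call.

In free energy, the dimethoxymethyl member has a barrier of 40.2 kcal/mol and the cyclobutyl member one of 38.8 kcal/mol: the two lie 1.4 kcal/mol apart, and the cyclobutyl member has the lower barrier.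

Between electronic energy and free energy the two barriers move by -3.0 kcal/mol (the dimethoxymethyl member) and -4.8 kcal/mol (the cyclobutyl member); with its sign, as the cyclobutyl member's barrier less the dimethoxymethyl member's, the gap reads +0.4 kcal/mol and then -1.4 kcal/mol: a move of 1.8 kcal/mol.

Over 65 counted pairs, made of 69 reactions of this class, a gap moves by 1.0 kcal/mol in the median where a barrier moves by 5.0 kcal/mol (sizes alone), and by 1.9 kcal/mol or less in eight pairs of ten; taken over the 24 pairs whose gap is called in electronic energy: the same order in free energy in 16, the other order in 1, too close to call in 7; the class's count takes in this pair too.

If a further pair of this class is in question, the gap in electronic energy stands for the gap in free energy, give or take 1.9 kcal/mol in eight cases of ten; a single barrier is another matter: its median move, 5.0 kcal/mol, is at least twice the gap's, 1.0 kcal/mol; these numbers are on the change of the kind of energy alone, not on how true the harmonic treatment is.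

The gap of this pair moves by 1.8 kcal/mol, which lies within the 1.9 kcal/mol that covers eight cases of ten; in electronic energy the two are too close to call; in free energy the cyclobutyl member has the lower barrier.

How often such an estimate holds was counted on some computed cases of the class; for further cases it may hold less often.

Outside that comparison, on the same geometries, the more reliable ωB97M-V/def2-TZVP gives electronic barriers of 34.3 kcal/mol for the dimethoxymethyl member and 33.4 kcal/mol for the cyclobutyl member.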